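`CC(=O)[CH:7]=[N+:2]=[N-:6].FC(F)[C:5]#[CH:4]`

What does replacing the acetyl group on C7 of a diazo compound by a tert-butyl group do to the barrier of its cycloaddition with an alkyne, and what differs at the transition state?

As drawn in `CC(=O)[CH:7]=[N+:2]=[N-:6].FC(F)[C:5]#[CH:4]>>CC(=O)[C@H:7]1[N:2]=[N:6][C:5](C(F)F)=[CH:4]1`, C7 carries the acetyl group and one hydrogen, C5 carries the difluoromethyl group, and C4 carries a hydrogen. The tert-butyl member, `CC(C)(C)[CH:7]=[N+:2]=[N-:6]`, has the tert-butyl group on C7 in place of the acetyl group and meets the same alkyne, `[CH:4]#[C:5]C(F)F`. Two bonds form, C7-C4 and N6-C5, and the product holds a ring of five atoms. C4-C5 drops to a double bond and C7-N2 drops to a single bond. The group that varies sits directly on C7, an atom that gains a bond.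

The forecaster reasoned that the difluoromethyl group would make the alkyne an electron-poor partner. It reasoned that such a partner should react fastest with an electron-rich dipole. The forecaster argued that more electron density at C7 would give a lower barrier. The forecaster thought that the acetyl group would delocalize charge from C7 and would lower the donor orbital of the dipole. It argued that the conjugation of the dipole would be partly sacrificed as C7 pyramidalized. The forecaster judged that the tert-butyl group would raise that orbital and enhance the nucleophilicity of C7. The forecaster expected the tert-butyl member to have the lower barrier by a stated margin.

Energies are given in electronic energy at ωB97M-V/def2-TZVP//B3LYP-D3(BJ)/def2-SVP in the gas phase, unless something else is named, and a barrier is counted from the separated molecules. The blind forecast that the tert-butyl member would have the lower barrier holds: the barrier in electronic energy above the separated molecules at ωB97M-V/def2-TZVP//B3LYP-D3(BJ)/def2-SVP in the gas phase for the tert-butyl member, 9.5 kcal/mol, is lower than that for the acetyl member, 15.1 kcal/mol. As for the size of the effect, the blind forecast of 4.0 kcal/mol for the gap by which the tert-butyl member would lie below the other, both barriers taken in electronic energy above the separated molecules at ωB97M-V/def2-TZVP//B3LYP-D3(BJ)/def2-SVP in the gas phase, came out 1.6 kcal/mol too small, which counts as a hit. The barrier in electronic energy above the separated molecules at ωB97M-V/def2-TZVP//B3LYP-D3(BJ)/def2-SVP in the gas phase of the tert-butyl member lies 5.6 kcal/mol below that of the acetyl member.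

Now the two transition states. The bond to look at now is C7-C4, at the atom that carries the varied group. C7-C4 at the transition state of the acetyl member, 2.18 Å, is shorter than that bond at the transition state of the tert-butyl member, 2.25 Å. The other forming bond is N6-C5, at the far end of the diazo unit. N6-C5 at the transition state of the tert-butyl member, 2.38 Å, is longer than that bond at the transition state of the acetyl member, 2.29 Å.

The bond orders are of Wiberg's kind, in the IAO basis, at B3LYP-D3(BJ)/def2-SVP. Measured that way, the two members are about the same in the share of its change in bond order that C7-C4 has made and the share of its change in bond order that N6-C5 has made, all at the transition state. On the position of the saddle point along the path, the transition state is early in both members.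

The step ends at the rings `CC(=O)[C@@H]1C=C(C(F)F)N=N1` and `CC(C)(C)[C@@H]1C=C(C(F)F)N=N1`. For these two products, the reaction energy in electronic energy between the separate, relaxed molecules of the two sides at ωB97M-V/def2-TZVP//B3LYP-D3(BJ)/def2-SVP in the gas phase for the acetyl member, -52.1 kcal/mol, is higher than that for the tert-butyl member, -63.2 kcal/mol.

Does the C7-C4 distance at the transition state go along with the barrier in this pair?

In this pair the lower barrier in electronic energy above the separated molecules at ωB97M-V/def2-TZVP//B3LYP-D3(BJ)/def2-SVP in the gas phase goes with the longer C7-C4 distance at the transition state.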